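The bonds to be made and broken can be read off the reaction as drawn: `CC(=O)/[CH:7]=[CH:5]/[CH:3]=[CH2:6].FC(F)[CH:8]=[O:2]>>CC(=O)[C@H:7]1[CH:5]=[CH:3][CH2:6][O:2][C@H:8]1C(F)F`. C7-C8 forms and C6-O2 forms, and these two new bonds tie the molecules to each other. No two atoms bonded on the left end up unbonded on the right. C7-C5, C3-C6 and C8-O2 each drop to a single bond, and C5-C3 rises to a double bond.

As drawn, from left to right, this step is a hetero-Diels-Alder reaction of a diene with a heterodienophile.

Which atoms carry the groups that stay out of the bond changes? In the diene `[CH2:6]=[CH:3]/[CH:5]=[CH:7]/C(C)=O` the non-reacting carbonyl group stands on C7, at one end of the four-carbon chain C7, C5, C3, C6, and C6 is the methylene end. In the heterodienophile `[O:2]=[CH:8]C(F)F` the difluoromethyl group stands on C8, and O2 is the carbonyl oxygen. The product `CC(=O)[C@H:7]1[CH:5]=[CH:3][CH2:6][O:2][C@H:8]1C(F)F` has these two groups on the neighbouring ring atoms C7 and C8, and its ring double bond lies between C5 and C3.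

Where was the saddle point found, and what shape does it have? The saddle point and the minima on both sides were optimised at B3LYP-D3(BJ)/def2-SVP, and every other level below is a single point on those geometries. In the optimised saddle point the reacting atoms form a ring of six atoms. Its shape is endo, with the difluoromethyl group as the reference group, and s-trans at the non-reacting carbonyl group on C7.

How high is the barrier at the geometry's own level, and what is the reaction energy there? Here the level is B3LYP-D3(BJ)/def2-SVP in the gas phase, energies are told in electronic energy and a barrier is measured from the separated molecules, save where something else is named. For this saddle point the calculation finds a barrier that comes to 13.3 kcal/mol in electronic energy above the separated molecules at B3LYP-D3(BJ)/def2-SVP in the gas phase. The step as a whole comes with a reaction energy of -28.3 kcal/mol in electronic energy between the separate, relaxed molecules of the two sides at B3LYP-D3(BJ)/def2-SVP in the gas phase.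

What do the other levels give on those same structures? The series opens with M06-2X/6-31G(d). The single point there yields a barrier that comes to 14.3 kcal/mol in electronic energy above the separated molecules at M06-2X/6-31G(d)//B3LYP-D3(BJ)/def2-SVP in the gas phase. For the two ends of the step it yields a reaction energy of -35.6 kcal/mol in electronic energy between the separate, relaxed molecules of the two sides at M06-2X/6-31G(d)//B3LYP-D3(BJ)/def2-SVP in the gas phase. With B3LYP-D3(BJ)/def2-SVP as the reference, M06-2X/6-31G(d)//B3LYP-D3(BJ)/def2-SVP moves the barrier, counted from the separated molecules, by no more than 1.0 kcal/mol, in electronic energy in the gas phase: the two values count as about the same.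

And with the basis set changed, at M06-2X/6-311+G(d,p)? The saddle point now has a barrier that comes to 17.1 kcal/mol in electronic energy above the separated molecules at M06-2X/6-311+G(d,p)//B3LYP-D3(BJ)/def2-SVP in the gas phase. The two ends of the step now stand at a reaction energy of -31.1 kcal/mol in electronic energy between the separate, relaxed molecules of the two sides at M06-2X/6-311+G(d,p)//B3LYP-D3(BJ)/def2-SVP in the gas phase. With B3LYP-D3(BJ)/def2-SVP as the reference, M06-2X/6-311+G(d,p)//B3LYP-D3(BJ)/def2-SVP gives a barrier, counted from the separated molecules, that is 3.8 kcal/mol higher, in electronic energy in the gas phase.

One level remains, ωB97M-V/def2-TZVP. What barrier comes from its single points? They produce a barrier that comes to 19.8 kcal/mol in electronic energy above the separated molecules at ωB97M-V/def2-TZVP//B3LYP-D3(BJ)/def2-SVP in the gas phase. The step as a whole then carries a reaction energy of -28.9 kcal/mol in electronic energy between the separate, relaxed molecules of the two sides at ωB97M-V/def2-TZVP//B3LYP-D3(BJ)/def2-SVP in the gas phase. With B3LYP-D3(BJ)/def2-SVP as the reference, ωB97M-V/def2-TZVP//B3LYP-D3(BJ)/def2-SVP gives a barrier, counted from the separated molecules, that is 6.5 kcal/mol higher, in electronic energy in the gas phase.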